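The molecule is `C1C[CH:4]([CH2:1]CC1)[C:7](=[O:6])[NH:2][c:3]1nc2ccc(-c3ccc(O)c(c3)OC)cn2n1`. Start at the methoxy group, which sits beside the hydroxy group on a benzene ring. That ring is bonded to the six-membered ring of a fused bicycle, whose five-membered ring carries C3 between ring nitrogens. From C3 the walk reaches N2, which bears H2, and then C7, which bears O6 and joins C4 of a cyclohexane ring. The moving part is C7-N2. What happens here is a rotation about the bond from carbon to nitrogen in an N-aryl amide. The side of O6 is held by H2 before the turn and by C3 after the turn. OrbMol v2 (a neural network potential) provided energies and geometries.

The forecast saw a note on the starting form, the drawing and the kind of step, and no number. It took the barrier to come from losing the donation of the N2 lone pair into the carbonyl at a perpendicular saddle, and it judged that the electron-poor fused triazole at C3 competed for that lone pair, leaving a barrier lower than in a simple alkyl amide and somewhat lower than in an ordinary anilide. It added that N2 stayed conjugated with the ring at the saddle, offsetting part of the cost. It then read the start, with H2 beside O6, as the normally disfavoured arrangement with the ring next to the cyclohexyl group, but reasoned that the penalty shrank here, as C3 had ring nitrogens on both sides and no ortho hydrogen. In the end form it saw O6 facing a ring nitrogen lone pair and losing the usual contact with an aryl hydrogen, a repulsion softened by the wide exterior angles of the five-membered ring. It therefore judged the end form slightly more stable than the start. Finally it pictured C7-N2 lengthening at the saddle, with N2 pyramidalising somewhat, and it set the barrier from the higher start accordingly.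

What did the calculation find? Counting starts at the starting form, in gas-phase electronic energy, if nothing else is said. The step requires a 9.2 kcal/mol barrier in electronic energy. The path was traced from a single initial conformer. For the barrier in electronic energy the guess stood at 14.0 kcal/mol, 4.8 kcal/mol too high. The second minimum sits 1.0 kcal/mol below the first in electronic energy, and the guess for the end minus the start in electronic energy, -1.5 kcal/mol, was 0.5 kcal/mol too low. The profile also carries a return barrier of 10.2 kcal/mol in electronic energy. Thermal terms give a free energy barrier of 8.9 kcal/mol at 298 K and one atmosphere (low modes treated after Grimme), and the free energy of the step at 298 K comes to -1.5 kcal/mol. OrbMol v2 approximates ωB97M-V in def2-TZVPD. C7-N2 passes from 1.39 Å before the turn to 1.46 Å at the saddle point and to 1.38 Å after the turn, and for the axis at the saddle point the guess stood at 1.44 Å, 0.02 Å too short. At the transition state the dihedral angle O6-C7-N2-H2 comes to 68°; it is about 0° before the turn and about 175° after the turn. Before the turn the dihedral angle O6-C7-N2-C3 is about 180°, at the saddle point -61°, after the turn about -5°. At the transition state H2 and C3 straddle the carbonyl plane and lean toward O6. The total of the bond angles around N2 reads about 340° at the saddle point, against 360° before the turn and 360° after the turn. C7-O6 is 1.20 Å at the transition state, against 1.21 Å before the turn and 1.21 Å after the turn. C7-C4 measures 1.51 Å in the transition structure, against 1.51 Å before the turn and 1.52 Å after the turn. The group joined through C7-C4 turns as well, and at the saddle point the torsion angle N2-C7-C4-C1 comes to 173°; it is about -70° before the turn and about 145° after the turn. Just one of the two ways over the top was calculated.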